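In the reaction as drawn, `Cl[C:5](=[CH2:4])[CH:9]=[O:8].C1C[CH:1]=[CH:6]1>>Cl[C:5]1=[CH:9][O:8][C@@H:1]2CC[C@@H:6]2[CH2:4]1`, a chlorine atom sits on C5, next to the methylene end C4; C9 bears one hydrogen and the oxygen O8, while C1 and C6 each carry one hydrogen and a ring methylene group. As drawn, from left to right, this step is a hetero-Diels-Alder reaction of a heterodiene with an alkene. The heterodiene is `[CH2:4]=[C:5](Cl)[CH:9]=[O:8]`, an open chain of four atoms, C4, C5, C9 and O8, with a double bond at each end. The alkene is `[CH:1]1=[CH:6]CC1`, a ring of four carbons with its double bond between C6 and C1. The product `Cl[C:5]1=[CH:9][O:8][C@@H:1]2CC[C@@H:6]2[CH2:4]1` is bicyclic: a six-membered ring of C5, C9, O8, C1, C6 and C4 shares the C6-C1 edge with a four-membered ring. On the product side, C4-C6 and O8-C1 are new bonds. C4-C5, C9-O8 and C6-C1 each drop to a single bond, and C5-C9 rises to a double bond. The geometries come from B3LYP-D3(BJ)/def2-SVP and stay the same at both levels; electronic energies in the gas phase are used throughout; each reaction energy is taken between the separate, relaxed molecules of the two sides. The reaction energy of this step is -31.4 kcal/mol at B3LYP/def2-SVP, -38.1 kcal/mol at B3LYP-D3(BJ)/def2-SVP: a shift of -6.7 kcal/mol. Within the class, over 174 counted steps, shifts run from -8.8 kcal/mol to -5.6 kcal/mol in eight cases of ten, with a median of -6.8 kcal/mol; among those counted, this step lies inside that span. For a further step of this class, its reaction energy at B3LYP/def2-SVP less 6.8 kcal/mol stands for the one at B3LYP-D3(BJ)/def2-SVP, allowing 2.0 kcal/mol (how far the span above reaches from its median); what the margin covers is the shift's spread among the counted steps, not the error of either level. On this step: -31.4 kcal/mol less 6.8 kcal/mol gives -38.2 kcal/mol; at B3LYP-D3(BJ)/def2-SVP the calculation gives -38.1 kcal/mol; the difference, 0.1 kcal/mol, is inside the margin.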